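As drawn, `N#C/[CH:4]=[CH:1]\[O:8][CH2:9][CH:7]=[CH2:2]` is a chain in which O8 links two unsaturated arms. On one side O8 is bonded to C1, which is doubly bonded to C4, and C4 carries the cyano group. On the other side O8 is bonded to the methylene C9, next comes C7, and C7 is doubly bonded to the terminal methylene C2, which carries hydrogens alone.

What must happen to reach `N#C[C@H:4]([CH2:2][CH:7]=[CH2:9])[CH:1]=[O:8]`? C4-C2 forms and O8-C9 breaks. C1-O8 rises to a double bond, as does C9-C7. C4-C1 drops to a single bond, and so does C7-C2. The reacting atoms form a ring of six atoms at the transition state, in the boat shape.

How high would one place this barrier from the structures alone? The forecaster reasoned that the cyano group on C4 could take up charge developing there, so it expected a barrier below that of the unsubstituted parent. The forecaster thought that the boat shape should cost extra energy against the chair, and that this penalty should be put on top.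

For the reaction energy, the forecaster reasoned that trading a carbon-carbon double bond for a carbonyl group should release energy. It expected the loss of conjugation between the cyano group and the double bond to trim that release.

A convention comes before any energy: unless something else is named, an energy here is an electronic energy at ωB97M-V/def2-TZVP on geometries from B3LYP-D3(BJ)/def2-SVP in the gas phase, and a barrier is counted from the reactant at its lowest located minimum.

For the climb to the saddle point the calculation finds a barrier of 35.8 kcal/mol in electronic energy above the reactant at its lowest located minimum at ωB97M-V/def2-TZVP//B3LYP-D3(BJ)/def2-SVP in the gas phase. On the height of the climb, the blind forecast of 31.0 kcal/mol for the barrier in electronic energy above the reactant at its lowest located minimum at ωB97M-V/def2-TZVP//B3LYP-D3(BJ)/def2-SVP in the gas phase was 4.8 kcal/mol too low. The blind forecast of -15.0 kcal/mol for the reaction energy in electronic energy between the separate, relaxed molecules of the two sides at ωB97M-V/def2-TZVP//B3LYP-D3(BJ)/def2-SVP in the gas phase was 1.8 kcal/mol too low, which counts as a hit.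

What do the other kinds of energy do to this number? With the vibrational ground level included, going from electronic energy to electronic energy with zero-point energy at B3LYP-D3(BJ)/def2-SVP in the gas phase lowers the barrier, counted from the reactant at its lowest located minimum, by 2.1 kcal/mol.

The enthalpy of activation is the enthalpy of the saddle point minus that of the reactant, thermal contributions included. Here going from electronic energy to enthalpy at B3LYP-D3(BJ)/def2-SVP in the gas phase lowers the barrier, counted from the reactant at its lowest located minimum, by 2.3 kcal/mol.

Then comes the free energy: going from electronic energy to free energy (harmonic, 1 atm) at B3LYP-D3(BJ)/def2-SVP in the gas phase lowers the barrier, counted from the reactant at its lowest located minimum, by 1.5 kcal/mol. With the low modes treated separately, the saddle point stands at a barrier of 34.1 kcal/mol in free energy (low modes after Grimme, 1 atm) above the reactant at its lowest located minimum at ωB97M-V/def2-TZVP//B3LYP-D3(BJ)/def2-SVP in the gas phase. The other standard state gives a barrier of 34.1 kcal/mol in free energy (low modes after Grimme, 1 M) above the reactant at its lowest located minimum at ωB97M-V/def2-TZVP//B3LYP-D3(BJ)/def2-SVP in the gas phase.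

From where else is the count taken? Following the path back from the saddle point leads to a barrier of 35.8 kcal/mol in electronic energy above the minimum at the reactant end of the path at ωB97M-V/def2-TZVP//B3LYP-D3(BJ)/def2-SVP in the gas phase.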